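Which bonds change in `Fc1cc(F)cc([C:3]#[N+:8][N-:10][C:7]2=[C:2]([CH3:4])CCC2)c1>>Fc1cc(F)cc(/[CH:3]=[N:8]/[N:10]=[C:7]2/CCC[C:2]2=[CH2:4])c1`, and what barrier does the calculation give for this step?

H4-C3 has to be made and H4-C4 has to be broken. As drawn, from left to right, this step is a [1,6] shift of hydrogen from a methyl group, cis to the dipole on the far carbon of the vinyl group, to the nitrile carbon of an N-vinyl nitrile imine, giving an azine. This shift is one of two rival steps of this nitrile imine, and this calculation does not show it to beat the other, ring closure to a 4H-pyrazole.

The reactant is a neutral molecule drawn with two formal charges: a plus on N8, which stands between C3 and N10, and a minus on N10. C3 is the nitrile carbon, joined to N8 by a triple bond, and it bears no hydrogen. Its other substituent is a phenyl ring that carries fluorine at both positions meta to C3. N10 is bonded to C7, a ring carbon of a cyclopentene. C7 carries a double bond to C2, and three methylene groups link C2 back to C7, which makes a ring of five carbons. C2 carries the methyl group C4, and H4 is one of the three hydrogens of that group.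

In the product the formal charges are gone. C3 now bears the former H4 beside the fluorinated phenyl ring, and N8-C3, triple in the reactant, is a double bond. C7-N10 rises to a double bond, C2-C7 drops to a single bond, and C4-C2 rises to a double bond. C4 is now a methylene end outside the ring, attached to C2 by that new double bond, and the ring of five carbons holds no double bond of its own.

The geometries come from B3LYP-D3(BJ)/def2-SVP; the barriers, electronic energies in the gas phase, count from the reactant at its lowest located minimum. The barrier of this step: 25.5 kcal/mol at B3LYP-D3(BJ)/def2-SVP; 25.8 kcal/mol at ωB97M-V/def2-TZVP; the move, +0.3 kcal/mol. Among the 99 steps of its class computed alike the median move is +1.3 kcal/mol; between -0.2 kcal/mol and +2.3 kcal/mol lie eight of ten: this step lies inside that span. In size the class's median move, +1.3 kcal/mol, stays under the allowance, so the allowance matters more; take what B3LYP-D3(BJ)/def2-SVP gives for the barrier of a next step computed alike, add the class's median, and the result estimates the ωB97M-V/def2-TZVP barrier within an allowance of 1.5 kcal/mol: the sum lay that near in eight of ten or more of the steps counted. By themselves this step's two barriers differ by 0.3 kcal/mol; after the median is added the sum, 26.8 kcal/mol, stands 1.0 kcal/mol away, within the allowance; here the barrier at B3LYP-D3(BJ)/def2-SVP taken as it is lies nearer than the sum. This step is itself among the 99 steps counted.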